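Look at the groups on the reacting atoms as you see them drawn in `O=[N+]([O-])c1cccc(C[CH2:7][C:8](=O)[CH:2]=[N+:4]=[N-:9])c1>>[N:9]#[N:4].O=[N+]([O-])c1cccc(C[CH2:7][CH:2]=[C:8]=O)c1`: C8 carries the carbonyl oxygen, C2 carries one hydrogen and the diazo group made of N4 and N9, and C7 is a methylene carbon bonded to C8. As drawn, from left to right, this step is a Wolff rearrangement.

What is the reactant, then? You have `[N-:9]=[N+:4]=[CH:2][C:8](=O)[CH2:7]Cc1cccc([N+](=O)[O-])c1`, an open-chain diazo ketone: a benzene ring with a nitro group and, meta to it, a chain of two methylene carbons, of which C7 is the one bonded to C8. The carbonyl carbon C8 has two carbon neighbours, C7 and C2. C2 is double-bonded to N4, which bears the formal positive charge, and the terminal N9 bears the formal negative charge.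

Which bonds must change? One bond forms and two break. C2-N4 breaks, and in `[N:9]#[N:4]`, the nitrogen molecule, N4 and N9 share a triple bond. C7-C8 breaks and C7-C2 forms.

And what do you get on the carbon side? You get the ketene `O=[C:8]=[CH:2][CH2:7]Cc1cccc([N+](=O)[O-])c1`. Its new features are the C7-C2 bond and a double bond between C8 and C2. C8 now bears only the oxygen and C2, and C2 bears C7, its hydrogen and C8.

Electronic energies in the gas phase, barriers from the reactant at its lowest located minimum; both levels on geometries from B3LYP-D3(BJ)/def2-SVP.

From B3LYP/def2-SVP to B3LYP-D3(BJ)/def2-SVP this step's barrier goes from 45.1 kcal/mol to 44.1 kcal/mol: by -1.0 kcal/mol.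

Among the 107 steps of its class computed alike the median move is 0.0 kcal/mol; between -0.8 kcal/mol and +0.7 kcal/mol lie eight of ten: this step lies under the lower end of that span.

In the median the class hardly moves, by 0.0 kcal/mol: what matters is the allowance; what carries over to a next step computed alike is the barrier at B3LYP/def2-SVP plus the class's median, with an allowance of 0.8 kcal/mol, as an estimate of the barrier at B3LYP-D3(BJ)/def2-SVP: the sum lay that near in eight of ten or more of the steps counted.

This step's own barriers, 45.1 kcal/mol at B3LYP/def2-SVP and 44.1 kcal/mol at B3LYP-D3(BJ)/def2-SVP, differ by 1.0 kcal/mol; the class's median added gives a sum of 45.1 kcal/mol, 1.0 kcal/mol away: outside the allowance.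

This step belongs to the 107 steps counted. With the geometries unchanged, a better level, ωB97M-V/def2-TZVP, gives this step a barrier of 35.1 kcal/mol.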